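Start with the ring of five reacting atoms at the saddle point of `CC(C)(C)[N+:8](=[CH2:3])[O-:9].C1CC1[C:6]#[CH:5]>>CC(C)(C)[N:8]1[CH2:3][CH:5]=[C:6](C2CC2)[O:9]1`: C3, N8, O9, C6 and C5. What do you see on the left of the arrow? N8 carries a positive formal charge and a tert-butyl group, O9 carries a negative formal charge, and C3 is a methylene end double-bonded to N8. The partner brings the triple bond C5-C6, with a cyclopropyl group on C6 and a hydrogen on C5.

Which bonds must change? Two bonds form, C3-C5 and O9-C6. C3-N8 drops to a single bond, C5-C6 ends as a double bond, and the product as drawn carries no formal charges. The step drawn here, read from left to right, is a 1,3-dipolar cycloaddition of a nitrone to an alkyne.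

Where does the saddle point come from? The saddle point and the minima on both sides were optimised at B3LYP-D3(BJ)/def2-SVP in gas phase, and every other level you meet here is a single point on those structures. Two questions are open. How high is the barrier, and what does each change of level do to it? The level is B3LYP-D3(BJ)/def2-SVP in the gas phase, the energies are given in electronic energy and a barrier is counted from the separated molecules, unless something else is named.

Take the shifts before the barriers. Set against B3LYP-D3(BJ)/def2-SVP, B3LYP/6-31G(d)//B3LYP-D3(BJ)/def2-SVP raises the barrier, counted from the separated molecules, by 6.4 kcal/mol; both barriers are in electronic energy in the gas phase. And the next single point? Set against B3LYP-D3(BJ)/def2-SVP, ωB97X-D/def2-SVP//B3LYP-D3(BJ)/def2-SVP raises the barrier, counted from the separated molecules, by 2.5 kcal/mol; both barriers are in electronic energy in the gas phase.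

And the barriers themselves? One set of structures, the saddle point and the minima on both sides as optimised at B3LYP-D3(BJ)/def2-SVP, gives a barrier in electronic energy above the separated molecules in the gas phase of 7.9 kcal/mol at B3LYP-D3(BJ)/def2-SVP, 14.3 kcal/mol at B3LYP/6-31G(d) and 10.4 kcal/mol at ωB97X-D/def2-SVP.

Now look at the two ends of the step, with the molecules on each side separate and relaxed. The optimised structures give a -49.5 kcal/mol reaction energy between the separate, relaxed molecules of the two sides, in electronic energy at B3LYP-D3(BJ)/def2-SVP in the gas phase. Your second level brings a -44.6 kcal/mol reaction energy between the separate, relaxed molecules of the two sides, in electronic energy at B3LYP/6-31G(d)//B3LYP-D3(BJ)/def2-SVP in the gas phase. The third level brings a -55.2 kcal/mol reaction energy between the separate, relaxed molecules of the two sides, in electronic energy at ωB97X-D/def2-SVP//B3LYP-D3(BJ)/def2-SVP in the gas phase. Outside that comparison, ωB97M-V/def2-TZVP, which benchmarks usually find more accurate, gives this step a barrier of 12.8 kcal/mol and a reaction energy of -50.6 kcal/mol on the same geometries.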